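`C[CH:4]([C:6](=O)O)[C:7](=O)[NH2:8]`

Look at the bonds that have to change, and you will see the whole step. C6-N8 forms. C4-C6 breaks, and so does C7-N8. C4-C7, drawn single in the reactant, rises to a double bond. Written out with its labels, the step is `C[CH:4]([C:6](=O)O)[C:7](=O)[NH2:8]>>C[CH:4]=[C:7]=O.O=[C:6](O)[NH2:8]`.

Who are these atoms? In `C[CH:4]([C:6](=O)O)[C:7](=O)[NH2:8]`, C4 is the carbon that bears the methyl group, and it holds both carbonyl carbons: C6 of the acid group and C7 of the amide group. N8 is the amide nitrogen, bonded to C7. The amino group therefore leaves C7 and arrives at C6, while C6 lets go of C4. What remains of the carbon chain is `CC=C=O`; the acid carbon with its new nitrogen is `NC(=O)O`.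

How are the reacting atoms arranged at the saddle point? Count them: C4, C6, N8, C7. They form a ring of four atoms there.

Now you need energies, and with them a convention: the level is B3LYP-D3(BJ)/def2-SVP in the gas phase and the energies are given in electronic energy, unless something else is named; a barrier is counted from the minimum at the reactant end of the path. The saddle point and the minima on both sides of it were optimised at that level, and every other level you meet below is a single point on those structures.

How high is the climb, and how much does the number move when the level changes? How much energy separates the two ends of the path? For the climb, the calculation gives a barrier in electronic energy above the minimum at the reactant end of the path at B3LYP-D3(BJ)/def2-SVP in the gas phase that comes to 71.2 kcal/mol. For the two ends, it gives a reaction energy in electronic energy between the minima at the two ends of the path at B3LYP-D3(BJ)/def2-SVP in the gas phase that comes to 30.9 kcal/mol.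

Take the next level. The calculation gives a barrier in electronic energy above the minimum at the reactant end of the path at M06-2X/def2-TZVP//B3LYP-D3(BJ)/def2-SVP in the gas phase that comes to 71.5 kcal/mol. As for the shift, set against B3LYP-D3(BJ)/def2-SVP, M06-2X/def2-TZVP//B3LYP-D3(BJ)/def2-SVP moves the barrier, counted from the minimum at the reactant end of the path, by 0.2 kcal/mol, which counts as about the same, both in electronic energy in the gas phase. Beside it stands a reaction energy in electronic energy between the minima at the two ends of the path at M06-2X/def2-TZVP//B3LYP-D3(BJ)/def2-SVP in the gas phase that comes to 28.5 kcal/mol.

And the third level? Here you find a barrier in electronic energy above the minimum at the reactant end of the path at ωB97M-V/def2-TZVP//B3LYP-D3(BJ)/def2-SVP in the gas phase that comes to 71.9 kcal/mol, and with it a reaction energy in electronic energy between the minima at the two ends of the path at ωB97M-V/def2-TZVP//B3LYP-D3(BJ)/def2-SVP in the gas phase that comes to 29.5 kcal/mol. As for the shift, set against B3LYP-D3(BJ)/def2-SVP, ωB97M-V/def2-TZVP//B3LYP-D3(BJ)/def2-SVP moves the barrier, counted from the minimum at the reactant end of the path, by 0.7 kcal/mol, which counts as about the same, both in electronic energy in the gas phase.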